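`C[C:4]([CH:8]=[CH2:2])=[CH2:5].O=C1C=CC(=O)[CH:1]=[C:3]1Br`

One group is exchanged and nothing else: C4 of the diene carries a methyl group in one member and a chloro group in the other. The methyl member is drawn as `C[C:4]([CH:8]=[CH2:2])=[CH2:5].O=C1C=CC(=O)[CH:1]=[C:3]1Br>>C[C:4]1=[CH:8][CH2:2][C@:3]2(Br)C(=O)C=CC(=O)[C@@H:1]2[CH2:5]1`. The chloro member starts from the diene `C=CC(=C)Cl` and meets the same dienophile, `O=C1C=CC(=O)C(Br)=C1`.

What can be read from the drawing? Two bonds form, C2-C3 and C5-C1, and they close a new ring of six atoms. C8-C4 rises to a double bond, while C2-C8, C4-C5 and C3-C1 each drop to a single bond. C4 takes part in neither new bond, yet it is joined directly to C5, an atom that gains one. The exchanged group therefore sits next to a bonding centre, and C2 lies one atom further off.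

That leaves open questions. What does this exchange do to the barrier? Does it touch the new bond at the neighbouring atom, the other new bond, both, or neither? Does the end of the step move?

How is an energy to be read here? The convention is this: read every energy as electronic energy at ωB97M-V/def2-TZVP on geometries from B3LYP-D3(BJ)/def2-SVP in the gas phase unless the sentence names something else, and every barrier as measured from the separated molecules. The barrier comes next, and going from the methyl member to the chloro member raises the barrier in electronic energy above the separated molecules at ωB97M-V/def2-TZVP//B3LYP-D3(BJ)/def2-SVP in the gas phase by 1.4 kcal/mol, from 12.9 kcal/mol to 14.3 kcal/mol.

A pair of barriers still leaves the saddle points undescribed, and talk of bond progress needs its terms defined: charges are IAO charges and bond orders are Wiberg bond orders in the IAO basis, at B3LYP-D3(BJ)/def2-SVP. Each transition state has a ring of six reacting atoms and is endo. Where on the path does it lie? The calculation places it plainly: the transition state is early in both members.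

The bond at the neighbour of C4 is the one to test. How does C5-C1 stand against C2-C3 with the methyl group in place? In the optimised structure, C5-C1 is further along than C2-C3 at the transition state of the methyl member. And with the chloro group on C4? Here, at the transition state of the chloro member, C2-C3 is less advanced than C5-C1.

Do the progress of each bond and the charges on the four carbons that carry them differ between the members? Computed side by side, the two members are about the same in the share of its change in bond order that C2-C3 has made, the share of its change in bond order that C5-C1 has made, the charge on C2, the charge on C5, the charge on C3 and the charge on C1, all at the transition state.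

Where does the step end? For the two products, the reaction energy in electronic energy between the separate, relaxed molecules of the two sides at ωB97M-V/def2-TZVP//B3LYP-D3(BJ)/def2-SVP in the gas phase for the methyl member, -47.4 kcal/mol, and that for the chloro member, -47.0 kcal/mol, are about the same.

One check remains: what do the barriers look like at the level of the geometries themselves? There, the barrier in electronic energy above the separated molecules at B3LYP-D3(BJ)/def2-SVP in the gas phase for the methyl member, 6.0 kcal/mol, is lower than that for the chloro member, 7.3 kcal/mol.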